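How high is the barrier for this step? I turn to the drawing.

`Cc1[nH]cnc1CC[C:3](c1nn(C)c2ccccc12)=[O:4].[RuH:1]<-1<-2<-3<-4<-56(<-[cH]7[cH]5[c]4([cH]3[cH]1[c]72C)C(C)C)<-[NH:6](C)CC[O]6>>Cc1[nH]cnc1CC[C@H:3](c1nn(C)c2ccccc12)[OH:4].[Ru:1]1<-2<-3<-4<-5<-6([N:6](CC[O]1)C)<-[c]1(C)[cH]2[cH]6[c]5([cH]4[cH]13)C(C)C`

An arrow in the drawing marks a ligand atom that lends electrons to the metal, and arrows from neighbouring carbons stand for one side-on hold. In the starting complex Ru1 holds cymene and an amino alkoxide. I see the hydride H1 on Ru1. I see H6 on N6, which also carries a methyl group. A carbon bridge ties N6 to the alkoxide oxygen and closes a chelate ring on Ru1. C3 is the ketone carbon, with O4 on it. C3 bears a methylindazole ring and a chain ending in a methylimidazole. By the drawing, C3-H1 and O4-H6 form while Ru1-H1 and N6-H6 break. As drawn, the step is a transfer of two hydrogens, one from ruthenium and one from nitrogen, to a carbonyl group. The two molecules lie together as a single complex at the start and at the end. The neural network potential OrbMol v2 supplied both geometries and energies. The aromatic ring on C3 faces the ring ligand of Ru1, and the opposite arrangement was not computed.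

The forecaster was given the structures, the type of step, the method and a remark on the start, and no number. The forecaster judged the neutral complex electron-rich, with the cymene and the alkoxide both feeding Ru1 and pushing H1 toward C3. It expected H6 to reach toward O4 already at the start and to polarise the carbonyl before any hydride moved. It expected a concerted but asynchronous passage, with the hydride leading and the proton following. It reasoned that the fused aromatic ring made C3 a slightly poorer acceptor, as some resonance was lost on leaving the plane, while the ring nitrogen beside C3 partly offset this. It judged that edge-to-face contacts with the cymene would stabilise the saddle point and select this face of the ketone. It reasoned that counting from a pre-formed complex left no entropy or association penalty, and it therefore judged the barrier small. It placed the step slightly early to central, with C3-H1 still long and Ru1-H1 stretched only modestly beyond a normal hydride bond.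

Now the calculation. OrbMol v2 was fitted to ωB97M-V/def2-TZVPD, and a small network taught at that level on like steps corrected the electronic energies. The electronic energies hold no zero-point energy, while a hydrogen moves in this step. Numbers mean gas-phase electronic energy, measured from the first minimum. I find a climb of 12.5 kcal/mol to the saddle point. Just one starting conformer and arrangement of the partners was followed. For the barrier the forecast stood at 8.0 kcal/mol, 4.5 kcal/mol too low. The end lies at 0.2 kcal/mol against the start, which counts as level.

Now I read the saddle point bond by bond. I take H1 first, between Ru1 and C3. C3-H1 is 1.20 Å in the transition structure. Ru1-H1 is 1.95 Å at the saddle. The angle Ru1-H1-C3 is 153° at the transition state. For C3-H1 at the saddle point the guess was 1.60 Å, 0.40 Å too long. The forecast of 1.72 Å for Ru1-H1 at the saddle lay 0.23 Å too short. Then H6, between N6 and O4. O4-H6 is 1.39 Å in the transition structure. N6-H6 is 1.13 Å at the saddle point. The angle N6-H6-O4 is 171° in the transition structure. I still have the carbonyl and the metal's hold on N6 to read. O4-C3 is 1.34 Å at the saddle point. Ru1-N6 is 2.11 Å in the transition state. The hydride still bridges metal and carbon at the saddle point, nearer to carbon, while the proton is on the move. No bond lengths are given for the start and the end, as too few were checked. The path runs through to the alcohol, and it is less sure that no ion pair, with the hydride alone moved, lies on the way behind a saddle point of its own.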